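Which bonds have to be made, and which broken, in `CC/[CH:1]=[CH:9]\[CH:3]=[CH2:5].CC(=O)[C:6]#[CH:7]>>CC[C@@H:1]1[CH:9]=[CH:3][CH2:5][CH:7]=[C:6]1C(C)=O`?

The step drawn here, read from left to right, is a Diels-Alder reaction with an alkyne as the dienophile. Turning an acyl group about its bond to the alkyne carbon can give more than one saddle point, and only one of them is given here, so its barrier is not shown to be the lowest; in a check of twelve reactions of ester and ketone alkynes (b3lyp-d3bj with def2-svp, three starts each, one group turned) two or three were found, the next about as high as the lowest on ten.

Two bonds form, C5-C7 and C1-C6, and none of the drawn bonds is lost altogether. What about the bonds already there? C9-C1 drops to a single bond. C5-C3 drops to a single bond. C3-C9 rises to a double bond. C7-C6 is a triple bond on the left and a double bond on the right.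

What are the two molecules you start from? One is an open chain of six carbons, a diene with C1, C9, C3 and C5 in a row and double bonds at C1-C9 and C3-C5. C5 is a methylene end, C9 and C3 carry one hydrogen each, and C1 carries one hydrogen and an ethyl group. The ethyl group and C3 are drawn on the same side of the C1-C9 double bond. The other molecule is a ketone alkyne of four carbons: C7 is the alkyne end with its hydrogen, and C6 carries the acetyl group.

And on the right? You have one molecule, a cyclohexadiene, its ring of six carbons running C1, C9, C3, C5, C7, C6 and back to C1. C5 is a ring methylene, and C1, with its hydrogen and ethyl group, is a stereocentre drawn in one configuration.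

The energies are electronic, in the gas phase; a reaction energy is the difference between the separate, relaxed molecules of the two sides; the geometries come from B3LYP-D3(BJ)/def2-SVP and stay the same at both levels. This step's reaction energy reads -66.4 kcal/mol at M06-2X/def2-TZVP and -68.6 kcal/mol at ωB97M-V/def2-TZVP; the shift is -2.2 kcal/mol. In this class, with 393 steps counted, the same change of level shifts the reaction energy by -3.6 kcal/mol in the median, by -4.7 kcal/mol to -2.4 kcal/mol in eight of ten; this step is not among those counted; it lies over that span. For a further step of this class, its reaction energy at M06-2X/def2-TZVP less 3.6 kcal/mol stands for the one at ωB97M-V/def2-TZVP, give or take 1.2 kcal/mol, that span's farthest reach from its median; what the margin covers is the shift's spread among the counted steps, not the error of either level. Worked on this step, -66.4 kcal/mol less 3.6 kcal/mol makes -70.0 kcal/mol; the calculation at ωB97M-V/def2-TZVP has -68.6 kcal/mol, 1.4 kcal/mol away, outside the margin; the rule aside, 2.2 kcal/mol separates the value at M06-2X/def2-TZVP from the value at ωB97M-V/def2-TZVP.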